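`CC(C)OC[C@@:4]1([F:5])[N:8]=[N:1]1`

Start at the reacting carbon C4 in `CC(C)OC[C@@:4]1([F:5])[N:8]=[N:1]1>>CC(C)OC[C:4][F:5].[N:8]#[N:1]`: it carries the fluorine F5 and a methylene group, and that methylene is bonded to the oxygen of an isopropyl ether. The step drawn here, read from left to right, is a loss of dinitrogen from a diazirine to a carbene. The reactant `CC(C)OC[C:4]1([F:5])[N:8]=[N:1]1` holds a three-membered ring of C4, N8 and N1, with a double bond between the two nitrogens. C4 is the one carbon of that ring, and neither nitrogen carries a substituent. C4-N8 breaks and C4-N1 breaks in the same step, and N8-N1 rises to a triple bond in the departing `N#N`. The other product, `CC(C)OC[C:4][F:5]`, is drawn with two bonds at C4 and no formal charge. Every barrier is taken from the reactant at its lowest located minimum; nothing was optimised in a solvent model: the gas-phase geometries are kept, and the energy in such a model is computed on them as they are; barriers are told in electronic energy, at B3LYP-D3(BJ)/def2-SVP. This step's barrier stands at 37.1 kcal/mol in a conductor-like polarizable continuum model of acetonitrile and at 38.1 kcal/mol in the SMD (solvation model based on density) continuum model of acetonitrile; the shift with the change of model is +1.0 kcal/mol. Across the 105 steps counted in this class, the shift of the barrier has +0.6 kcal/mol as its median and +0.1 kcal/mol to +1.0 kcal/mol as the span of eight in ten; this step belongs to those counted and lies at the upper edge of that span. When a further step of the class is taken up, to get the barrier in the SMD model of acetonitrile, add 0.6 kcal/mol to the one in the conductor-like model of acetonitrile, plus or minus 0.5 kcal/mol (so far does the span reach from its median); the margin takes up the spread of the shift: how near a continuum model comes to a real solvent is another matter; with 0.5 kcal/mol of margin on 0.6 kcal/mol, eight cases of ten share the sign of the shift, while its size runs from +0.1 kcal/mol to +1.0 kcal/mol. Carried out on this step, the rule gives 37.1 kcal/mol plus 0.6 kcal/mol, that is 37.7 kcal/mol; in the SMD model of acetonitrile the calculation finds 38.1 kcal/mol; the two lie 0.4 kcal/mol apart, inside the margin; the barrier in the conductor-like model of acetonitrile, left as it is, lies 1.0 kcal/mol from the value computed in the SMD model of acetonitrile.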